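Let us put on the board what the forecaster could see, and what not. It could see the two reactants, `N[O:7][CH3:1]` and `N[C:6]#[N:4]`, and the single product, `N/[C:6](=[N:4]/[CH3:1])[O:7]N`. It was told which bonds change, and it was told the level and the medium. It saw no energy, no length and no bond order from the calculation.

We read the drawings ourselves. In the reactants the methyl carbon C1 is bonded to O7, which also bears an amino group. C6 and N4 are drawn with a triple bond, and C6 carries an amino group of its own. In the product C1 sits on N4, O7 sits on C6, and the bond between C6 and N4 is drawn double. So C1-N4 forms, O7-C6 forms, and C1-O7 breaks. The four reacting atoms C1, O7, C6 and N4 make a ring of four at the transition state.

Now the forecast. The forecaster reasoned that a methyl group handed between two heteroatoms inside a four-membered ring would have to go in a bent, front-side fashion. It reasoned that such an arrangement should be costly beside the linear one that makes displacement at a saturated carbon easy. The forecaster thought that the amino group on C6 would make that carbon a poorer target for oxygen, and that the amino group on O7 would make the oxygen a slightly keener nucleophile. Neither effect was expected to rescue the geometry, so a very large barrier was expected. For the geometry, the forecaster pictured C1-O7 as stretched well beyond a normal single bond. It expected O7-C6 to stand roughly in the middle of its approach to a single-bond length. The forecaster judged bond making and bond breaking to be about equally advanced, and it expected the reaction to release only a moderate amount of energy. On those two counts it guessed a central transition state.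

We turn to the calculation, geometry before energy. The saddle point shows C1-N4 at 2.33 Å and O7-C6 at 1.58 Å and C1-O7 at 2.02 Å at the transition state. For what the bonds are worth we need a convention: the charges are IAO charges and the bond orders are of Wiberg's kind, in the IAO basis, at B3LYP-D3(BJ)/def2-SVP on the data set's geometries. Around the ring the calculation gives a bond order of 0.40 for C1-N4 at the transition state, a bond order of 0.64 for O7-C6 and a bond order of 0.40 for C1-O7. The bond between the two nitrile atoms has a bond order of 2.15 for C6-N4. On how far each has come: C1-N4 stands at 39% of its change in bond order, and C1-O7 stands at 59% of its change in bond order. For the third bond, O7-C6 stands at 66% of its change in bond order. On the two bonds at the methyl carbon: C1-O7 is further along than C1-N4 at the transition state. Averaged over the ring, the three forming and breaking bonds have made 55% of their change in bond order on average at the transition state, and the calculation gives a synchronicity of 0.86 at the transition state.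

How high does this saddle point stand? A word on the bookkeeping: barriers are counted from the separate reactants, each as the data set optimised it on its own; unless something else is named they are given in electronic energy, in the gas phase, at B3LYP-D3/TZVP. The saddle point and the energies, at B3LYP-D3/TZVP, come from the RGD1 data set, which assigned the saddle point to this reaction with a trained classifier and reports no path followed from it at a DFT level; ours, on the data set's geometries, are the bond orders and charges, at B3LYP-D3(BJ)/def2-SVP. The calculation gives a 64.8 kcal/mol barrier in electronic energy at B3LYP-D3/TZVP in the gas phase (above the separate reactants, each as the data set optimised it on its own). Between the two sides it gives a reaction energy of -22.9 kcal/mol in electronic energy at B3LYP-D3/TZVP in the gas phase (between the molecules of the two sides, each as the data set optimised it on its own). For the way back it gives a reverse barrier of 87.6 kcal/mol in electronic energy at B3LYP-D3/TZVP in the gas phase (above the product as the data set optimised it on its own).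

Now the verdicts, item by item. On the barrier: the blind forecast of 55.0 kcal/mol for the barrier in electronic energy at B3LYP-D3/TZVP in the gas phase (above the separate reactants, each as the data set optimised it on its own) lies 9.8 kcal/mol under the calculated value. On the breaking bond: the blind forecast of 2.00 Å for C1-O7 at the transition state is 0.02 Å shorter than the calculated value and counts as a hit. On the bond from oxygen to the nitrile carbon: the forecast of 1.85 Å for O7-C6 is 0.27 Å longer than the calculated value. On the position of the saddle point: the blind forecast that the transition state would be central holds: the saddle point is central. A second calculation, at the more reliable ωB97M-V/def2-TZVP//B3LYP-D3(BJ)/def2-SVP and with each molecule at its lowest located minimum, gives this step a forward barrier of 72.4 kcal/mol.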